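On seeing a ketene and a cyclic enol ether side by side, the forecaster thought of a cycloaddition that builds a four-membered ketone ring. The drawn structures are `CO[CH:9]=[C:7]=O` and `[CH:6]1=[CH:5]OCC1`, and the product is `CO[C@@H:9]1[C:7](=O)[C@@H:5]2OCC[C@H:6]12`. In it a cyclobutanone shares one edge with the five-membered oxygen ring. C9-C6 forms and C7-C5 forms. C9 carries the methoxy group, C7 is the carbonyl carbon, and C5 is the ring carbon joined to the ring oxygen.

How evenly would the new bonds close? The forecaster reasoned that the central carbon of the ketene would be the electrophilic site and would bond ahead of its neighbour. It reasoned that the ring oxygen should push electron density toward C6, so that charge building up on the enol ether in the given orientation would be less well carried. From this the forecaster expected C7-C5 to be partly made at the saddle point, and it expected C9-C6 to remain close to a non-bonded contact.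

How high would the climb be? The forecaster thought that the methoxy group would damp the electrophilic character of the ketene somewhat, while it thought that the oxygen-substituted alkene should ease the approach compared with a plain alkene. The fused ring system was expected to cost something only beyond the saddle point.

Where on the path would the saddle point lie? The forecaster argued that one bond would still be open and the ring unclosed, and it concluded that the transition state should be classed as early.

Now to the calculation, beginning with names: partner A is `CO[CH:9]=[C:7]=O`, which bears C7 and C9, and partner B is `[CH:6]1=[CH:5]OCC1`, which bears C5 and C6.

The geometry comes next. For the bond at the methoxy-bearing carbon, the optimised saddle point has a C9-C6 distance of 2.58 Å at the transition state. The forecast of 2.55 Å for C9-C6 came out 0.03 Å too short, which counts as a hit.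

The other contact joins the carbonyl carbon to the carbon next to the ring oxygen. There the same structure shows a C7-C5 distance of 1.75 Å. On this second distance, the forecast of 1.85 Å for C7-C5 came out 0.10 Å too long, which counts as a hit.

What do the orbitals say about the direction of electron flow? In the frontier energies, the gap from the HOMO of partner A to the LUMO of partner B at B3LYP-D3(BJ)/def2-SVP, 7.0 eV, is larger than the gap from the HOMO of partner B to the LUMO of partner A at B3LYP-D3(BJ)/def2-SVP, 4.2 eV. A convention is needed for what comes next: by bond order is meant the Wiberg bond order in the IAO basis, by charge the IAO charge, at B3LYP-D3(BJ)/def2-SVP. At the saddle point partner B has given up 0.18 e of charge at the transition state.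

What does it cost to bring the two molecules into shape? One more convention applies here: unless something else is named, an energy here is an electronic energy at ωB97M-V/def2-TZVP on geometries from B3LYP-D3(BJ)/def2-SVP in the gas phase, and a barrier is counted from the separated molecules. Splitting the saddle point into its fragments, the electronic distortion energy of partner B at B3LYP-D3(BJ)/def2-SVP in the gas phase, 13.3 kcal/mol, is smaller than that of partner A, 29.9 kcal/mol. Set against these costs stands an electronic interaction energy of -33.3 kcal/mol between the two distorted partners at the transition state at B3LYP-D3(BJ)/def2-SVP in the gas phase.

How high is the climb itself? On the geometry level alone the step has a barrier of 9.8 kcal/mol in electronic energy above the separated molecules at B3LYP-D3(BJ)/def2-SVP in the gas phase. The refined single point yields a barrier of 15.8 kcal/mol in electronic energy above the separated molecules at ωB97M-V/def2-TZVP//B3LYP-D3(BJ)/def2-SVP in the gas phase. The blind forecast of 17.0 kcal/mol for the barrier in electronic energy above the separated molecules at ωB97M-V/def2-TZVP//B3LYP-D3(BJ)/def2-SVP in the gas phase came out 1.2 kcal/mol too high, which counts as a hit.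

Beyond the saddle point, the ring closure comes with a -35.5 kcal/mol reaction energy in electronic energy between the separate, relaxed molecules of the two sides at ωB97M-V/def2-TZVP//B3LYP-D3(BJ)/def2-SVP in the gas phase.

How far have the bonds come at the top? Counted in bond order, C7-C5 has covered 65% of the way to its product bond order at the transition state, and C9-C6 has covered 23% of the way to its product bond order. The two values can be pooled: on average the two forming bonds stand at 44% of their change in bond order. As to the place of the saddle point on the path, the blind forecast that the transition state would be early does not hold: the transition state is central.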